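Start with what sits at the reacting atoms in `c1cc(-[c:9]2nc[cH:2][n:3][n:5]2)co1.Fc1ccccc1[C:6]#[CH:4]>>Fc1ccccc1-[c:6]1[cH:2]cn[c:9](-c2ccoc2)[cH:4]1.[N:5]#[N:3]`. C9 of the triazine carries a furan ring, bonded through a ring carbon one atom away from the furan oxygen, and its ring neighbours are N5 and an unlabelled nitrogen. C2 carries one hydrogen, and its ring neighbours are N3 and an unlabelled carbon. On the alkyne, C6 carries a phenyl ring with fluorine on the ortho carbon, and C4 is the terminal carbon with its hydrogen. The step drawn here, read from left to right, is a Diels-Alder reaction of a triazine or pyridazine with an alkyne in which dinitrogen leaves in the same kinetic step. From the saddle point the path followed at this level leads down to the aromatic ring and dinitrogen and passes the bicyclic adduct's geometry without stopping at a minimum.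

Left side, two molecules: the triazine is a six-membered ring of three carbons and three nitrogens, with the furan as its one substituent, and its partner is a terminal alkyne on the fluorinated benzene ring. Right side, again two molecules: a pyridine, whose one ring nitrogen is the unlabelled nitrogen of the triazine, and dinitrogen, made of N3 and N5. Two new carbon-carbon bonds stand on the product side, C2-C6 and C9-C4. Gone are C2-N3 and N5-C9. N3-N5 is now the triple bond of dinitrogen, and C6-C4, the triple bond of the alkyne, is now a ring bond of the pyridine. The pairing as drawn: the aryl-bearing C6 is bonded to the hydrogen-bearing C2, and the terminal C4 to the furan-bearing C9. In the pyridine, C4 lies between C9 and C6.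

The energies are electronic, in the gas phase; each reaction energy is taken between the separate, relaxed molecules of the two sides; the geometries come from B3LYP-D3(BJ)/def2-SVP and stay the same at both levels. For this step the calculation gives a reaction energy of -96.5 kcal/mol at B3LYP-D3(BJ)/def2-SVP and of -99.4 kcal/mol at ωB97M-V/def2-TZVP: the reaction energy shifts by -2.9 kcal/mol. Within the class, over 296 counted steps, the same change of level shifts the reaction energy by -1.8 kcal/mol in the median, by -2.9 kcal/mol to -1.0 kcal/mol in eight of ten; not among those counted, this step lies at the lower end of that span. For a further step in this class, take 1.8 kcal/mol off its reaction energy at B3LYP-D3(BJ)/def2-SVP to estimate the one at ωB97M-V/def2-TZVP, give or take 1.1 kcal/mol, that span's farthest reach from its median; that margin is on the change of level alone; in this class the margin exceeds half of the median shift (1.1 kcal/mol against 1.8 kcal/mol): eight of ten counted steps shift the same way, by anything from -2.9 kcal/mol to -1.0 kcal/mol, so the rule gives the direction rather than the size. For this step the rule yields -96.5 kcal/mol less 1.8 kcal/mol, that is -98.3 kcal/mol, against -99.4 kcal/mol at ωB97M-V/def2-TZVP; the two values lie 1.1 kcal/mol apart, inside the margin; without the median shift the two values lie 2.9 kcal/mol apart.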